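How can one saddle point have several different barriers, and what does each of them count?

Let us look at the reaction as drawn: `O(C)c1c(cc(Cl)c(N)c1)C(N[C@H]1C[C@@H]2[N:7](CCCC2)CC1)=O.[CH3:9][Br:6]>>COc1cc(N)c(Cl)cc1C(=O)N[C@@H]1CC[N@@+:7]2([CH3:9])CCCC[C@@H]2C1.[Br-:6]`. In the substrate, N7 is bonded to three ring carbons and carries no hydrogen. In the bromomethane, C9 carries three hydrogens and Br6. Away from these atoms the substrate has an amide group and, on its benzene ring, methoxy, amino and chloro groups, and none of their bonds changes. In the product, N7 bears four carbons, C9 among them, and a positive formal charge, while Br6 stands alone as an anion. Between the two sides, N7-C9 forms and C9-Br6 breaks. What happens here is an SN2 attack on an alkyl halide by a tertiary amine.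

How high is the saddle point between these two sides? In which kind of energy is that height quoted, and from which zero? We need a convention for a first number: the measure is gas-phase electronic energy, from the separated molecules, except where stated. The origin of coordinates and energies is OrbMol v2 (a neural network potential). The step has a 21.2 kcal/mol barrier in electronic energy above the isolated molecules. The barrier is that of one starting conformer.

Now let us go from electronic energy to free energy, with low modes after Grimme. That treatment scores each vibration somewhere between a simple oscillator and a free rotor, and the softer the vibration, the closer to the rotor. Free energy (low modes treated after Grimme, 1 atm and 298 K) instead of electronic energy raises the barrier from the separated molecules by 14.1 kcal/mol. The step then has a 35.3 kcal/mol barrier in free energy above the isolated molecules.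

There remains one more question: is a barrier counted from the two molecules apart, or from the pair that they form? The calculation holds numbers for both zeros. In electronic energy, the step also has a 27.9 kcal/mol barrier in electronic energy above the two partners' complex. Put side by side, the electronic barrier is 6.7 kcal/mol higher from the partners' complex than from the separated molecules. In free energy, the step also has a 30.4 kcal/mol barrier in free energy above the complex of both partners. The potential stands in for ωB97M-V in def2-TZVPD.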